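A: Look at `C1CC1[C:3](=[CH2:9])[CH2:8][CH2:2][C:5](C1CC1)=[CH2:4]` as drawn. C3 and C5 each carry a cyclopropyl ring and a terminal methylene, C9 on C3 and C4 on C5. The two inner methylenes C8 and C2 link the alkene carbons.

B: Which bonds have to change?

A: C9-C4 forms and C8-C2 breaks. C9-C3 drops to a single bond and C5-C4 drops to a single bond. C3-C8 rises to a double bond and C2-C5 rises to a double bond. The reacting atoms make a ring of six in a chair.

B: And the product?

A: It is `C=C(CCC(=C)C1CC1)C1CC1`, with the same connectivity as the starting diene and a cyclopropyl ring again on each substituted alkene carbon.

B: What would one say about the energies from the structures alone?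

A: The forecaster reasoned that identical molecules on both sides should leave the reaction thermoneutral. It thought that any difference between conformers would be negligible. For the barrier, the forecaster argued that C3 and C5 would take on partial radical character in the chair. It reasoned that a cyclopropyl group should stabilise a neighbouring radical centre through its bent ring bonds. The forecaster concluded that two such groups would bring the barrier under that of the unsubstituted diene.

B: Then fix a convention for the energies.

A: For what comes now, the level is ωB97M-V/def2-TZVP//B3LYP-D3(BJ)/def2-SVP in the gas phase and the energies are given in electronic energy, unless something else is named; a barrier is counted from the reactant at its lowest located minimum. The saddle point then stands at a barrier in electronic energy above the reactant at its lowest located minimum at ωB97M-V/def2-TZVP//B3LYP-D3(BJ)/def2-SVP in the gas phase that comes to 37.4 kcal/mol.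

B: The verdict on that height?

A: The blind forecast of 29.0 kcal/mol for the barrier in electronic energy above the reactant at its lowest located minimum at ωB97M-V/def2-TZVP//B3LYP-D3(BJ)/def2-SVP in the gas phase lies 8.4 kcal/mol under the calculated value.

B: Energy balance of the two sides: the blind forecast of 0.0 kcal/mol for the reaction energy in electronic energy between the separate, relaxed molecules of the two sides at ωB97M-V/def2-TZVP//B3LYP-D3(BJ)/def2-SVP in the gas phase is exactly the calculated value and counts as a hit.

A: Next, the starting point of the count. Taken from the path's own end, the calculation has a barrier in electronic energy above the minimum at the reactant end of the path at ωB97M-V/def2-TZVP//B3LYP-D3(BJ)/def2-SVP in the gas phase that comes to 37.4 kcal/mol.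

B: What do other levels make of the same geometries?

A: Side by side, the barrier in electronic energy above the reactant at its lowest located minimum in the gas phase, always with the saddle point and the minima on both sides as optimised at B3LYP-D3(BJ)/def2-SVP, comes to 32.4 kcal/mol at B3LYP-D3(BJ)/def2-SVP, 34.4 kcal/mol at M06-2X/6-311+G(d,p), 30.3 kcal/mol at PBE0-D3(BJ)/def2-SVP, 36.5 kcal/mol at ωB97X-D/def2-TZVP and 37.4 kcal/mol at ωB97M-V/def2-TZVP.

B: And against the level of the geometry itself?

A: Going from B3LYP-D3(BJ)/def2-SVP to PBE0-D3(BJ)/def2-SVP//B3LYP-D3(BJ)/def2-SVP, in electronic energy in the gas phase, lowers the barrier, counted from the reactant at its lowest located minimum, by 2.0 kcal/mol. Going from B3LYP-D3(BJ)/def2-SVP to M06-2X/6-311+G(d,p)//B3LYP-D3(BJ)/def2-SVP, in electronic energy in the gas phase, raises the barrier, counted from the reactant at its lowest located minimum, by 2.1 kcal/mol. Going from B3LYP-D3(BJ)/def2-SVP to ωB97X-D/def2-TZVP//B3LYP-D3(BJ)/def2-SVP, in electronic energy in the gas phase, raises the barrier, counted from the reactant at its lowest located minimum, by 4.1 kcal/mol.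

B: That leaves the medium. How does toluene act?

A: With one continuum model, going from the gas phase to a conductor-like polarizable continuum model of toluene at B3LYP-D3(BJ)/def2-SVP, in electronic energy, moves the barrier, counted from the reactant at its lowest located minimum, by 0.0 kcal/mol, which counts as about the same. With the other, going from the gas phase to the SMD (solvation model based on density) continuum model of toluene at B3LYP-D3(BJ)/def2-SVP, in electronic energy, lowers the barrier, counted from the reactant at its lowest located minimum, by 1.2 kcal/mol.

B: And acetonitrile?

A: Going from the gas phase to a conductor-like polarizable continuum model of acetonitrile at B3LYP-D3(BJ)/def2-SVP, in electronic energy, moves the barrier, counted from the reactant at its lowest located minimum, by 0.1 kcal/mol, which counts as about the same. Finally, going from the gas phase to the SMD (solvation model based on density) continuum model of acetonitrile at B3LYP-D3(BJ)/def2-SVP, in electronic energy, lowers the barrier, counted from the reactant at its lowest located minimum, by 1.2 kcal/mol.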